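Which bonds have to be made and broken in the step `[CH:6]#[N+:5][S-:7].c1ccc([C:3](c2ncco2)=[O:8])cc1>>c1ccc([C@@:3]2(c3ncco3)[S:7][N:5]=[CH:6][O:8]2)cc1`, and what is its barrier? The step drawn here, read from left to right, is a 1,3-dipolar cycloaddition of a nitrile sulfide to a carbonyl group. C6-O8 and S7-C3 are the two bonds that form, and no bond has to break outright. C6-N5 is drawn as a triple bond in the nitrile sulfide and as a double bond in the product, and O8-C3 drops to a single bond. The nitrile sulfide `[CH:6]#[N+:5][S-:7]` is a chain of three heavy atoms: C6 carries one hydrogen, N5 stands in the middle with a formal positive charge, and S7 stands at the other end with a formal negative charge. The ketone `[O:8]=[C:3](c1ccccc1)c1ncco1` has its carbonyl group at C3 and O8. C3 bears two rings: a phenyl ring and an oxazole ring, the latter joined through the ring carbon that lies between the oxygen and the nitrogen of the oxazole. The new ring of the product `[CH:6]1=[N:5][S:7][C@@:3](c2ccccc2)(c2ncco2)[O:8]1` has five members, in the order C3, S7, N5, C6, O8. C3 has four neighbours there, namely S7, O8 and the two rings, and it is drawn with one defined configuration. N5 and S7 carry no formal charge in the product.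

A barrier is counted from the separated molecules; the structures are the gas-phase ones throughout, and a solvent model is laid on them in single-point calculations; barriers are told in electronic energy, at B3LYP-D3(BJ)/def2-SVP. The barrier of this step is 2.1 kcal/mol in the gas phase, 4.1 kcal/mol in a conductor-like polarizable continuum model of toluene: the change of medium shifts the barrier by +2.0 kcal/mol. With 52 steps of this class counted, the same change of medium shifts the barrier by +1.9 kcal/mol in the median, and by +1.2 kcal/mol to +2.7 kcal/mol in eight of ten; this step belongs to those counted and lies within that span. With a further step of the class in view, to get the barrier in the conductor-like model of toluene, add 1.9 kcal/mol to the one in the gas phase, plus or minus 0.8 kcal/mol, the span's greatest distance from the median; that margin is on the change of medium alone. Worked through for this step, 2.1 kcal/mol plus 1.9 kcal/mol equals 4.0 kcal/mol, and the calculation in the conductor-like model of toluene has 4.1 kcal/mol, and that leaves 0.1 kcal/mol, inside the margin; with nothing added the gap would be 2.0 kcal/mol.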